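`C[Si](C)(C)c1cccc[c:3]1-[c:4]1[n:8][o:1][c:6](=O)[o:2]1`

Which bonds are new and which are gone in this step, and what sits at its reacting atoms? The benzene ring of the reactant bears a trimethylsilyl group on the ring carbon next to C3, and C3 itself is bonded to C4 of a heterocycle. The step as drawn is `C[Si](C)(C)c1cccc[c:3]1-[c:4]1[n:8][o:1][c:6](=O)[o:2]1>>C[Si](C)(C)c1cccc[c:3]1[N:8]=[C:4]=[O:2].O=[C:6]=[O:1]`. As drawn, from left to right, this step is a loss of carbon dioxide from a dioxazolone to an isocyanate (the Lossen type).

The heterocycle is a ring of five atoms, running C4, N8, O1, C6, O2 and back to C4. C4 carries the benzene ring as its one substituent, C6 carries a carbonyl oxygen outside the ring, and N8 and O1 have no partners beyond their ring neighbours. C3 bears no hydrogen. The product side holds two molecules. One is the isocyanate, an aryl ring with the trimethylsilyl group beside C3 and the chain N8, C4, O2 on C3. The other is carbon dioxide, built from C6, O1 and the carbonyl oxygen of C6. The new bond is C3-N8, which forms as C3 passes from C4 to N8, and C3-C4 breaks. In the ring, N8-O1 breaks and C6-O2 breaks, which cuts it into a piece of N8, C4 and O2 and a piece of O1 and C6. Within these pieces, C4-O2 rises to a double bond and O1-C6 rises to a double bond. O2 ends as a terminal atom on C4, and O1 ends as a terminal atom on C6.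

All energies are electronic energies in the gas phase; both levels are run on one set of geometries, from B3LYP-D3(BJ)/def2-SVP; reaction energies are differences between the separate, relaxed molecules of the two sides. This step's reaction energy is -48.3 kcal/mol at B3LYP/def2-SVP and -43.9 kcal/mol at B3LYP-D3(BJ)/def2-SVP, a shift of +4.4 kcal/mol. For this class (256 counted steps), the median shift is +3.5 kcal/mol and eight of ten fall between +3.2 kcal/mol and +4.2 kcal/mol; this step is among those counted and lies over that span. For a further step in this class, the reaction energy at B3LYP-D3(BJ)/def2-SVP is estimated as the one at B3LYP/def2-SVP plus 3.5 kcal/mol, usually to within 0.7 kcal/mol, as far as that span reaches from the median; such a margin covers the move from one level to the other and says nothing of the error left at the second. On this step: -48.3 kcal/mol plus 3.5 kcal/mol gives -44.8 kcal/mol; the calculation at B3LYP-D3(BJ)/def2-SVP has -43.9 kcal/mol, a gap of 0.9 kcal/mol, outside the margin.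

How often such an estimate holds was counted on some computed cases of the class; for further cases it may hold less often.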